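Which groups sit on or next to the reacting atoms in `COC(OC)[C:5](/[CH:1]=[CH:4]\[CH:3]=[CH2:2])=[C:7]=O>>COC(OC)[C:5]1=[CH:1][CH:4]=[CH:3][CH2:2][C:7]1=O`?

As drawn, from left to right, this step is a six-electron ring closure of a dienylketene to a cyclohexa-2,4-dienone.

C7 is the central carbon of the ketene: it carries the oxygen and a double bond to C5, and it has no hydrogen. C2 is the methylene end of the diene, with two hydrogens. Next to C7, C5 bears the dimethoxymethyl group, whose carbon holds two methoxy groups and one hydrogen.

What is each molecule? On the left stands an open chain of C2, C3, C4, C1 and C5, ending in the ketene at C7. On the right stands a six-membered ring of C5, C1, C4, C3, C2 and C7: a ring ketone with C7 as its carbonyl carbon and C2 as a ring methylene between C3 and C7.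

Which bonds are new and which are gone? C7-C2 forms and closes the ring. No pair of atoms loses its bond. C7-C5 drops to a single bond, C1-C4 drops to a single bond, and C3-C2 drops to a single bond. C5-C1 rises to a double bond, and C4-C3 rises to a double bond.

Both levels are run on one set of geometries, from B3LYP-D3(BJ)/def2-SVP; by reaction energy is meant the difference between the reactant and the product, each at its lowest located minimum; the comparison is of electronic energies in the gas phase.

This step's reaction energy is -29.0 kcal/mol at B3LYP-D3(BJ)/def2-SVP and -26.3 kcal/mol at B3LYP-D3(BJ)/def2-TZVP: the reaction energy shifts by +2.7 kcal/mol.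

For this class (127 counted steps), the same change of level shifts the reaction energy by +3.3 kcal/mol in the median, by +2.5 kcal/mol to +4.2 kcal/mol in eight of ten; this step, one of those counted, lies inside that span.

For a further step of this class, its reaction energy at B3LYP-D3(BJ)/def2-SVP plus 3.3 kcal/mol stands for the one at B3LYP-D3(BJ)/def2-TZVP, give or take 0.9 kcal/mol (how far that span reaches from its median); what the margin covers is the shift's spread among the counted steps, not the error of either level.

Worked on this step, -29.0 kcal/mol plus 3.3 kcal/mol makes -25.7 kcal/mol; at B3LYP-D3(BJ)/def2-TZVP the calculation gives -26.3 kcal/mol, a gap of 0.6 kcal/mol, inside the margin.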